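In `C/[C:8](C[NH:4][CH:5]=O)=[CH:3]\O>>C[C:8]1([CH:5]=O)C[NH:4][CH:3]1O`, C3 bears a hydroxyl group and one hydrogen, and C8 bears a methyl group and a methylene group. C3 and C8 are the two ends of the carbon-carbon double bond of an enol. The methylene group is bonded to N4, which carries one hydrogen and the formyl group whose carbon is C5, making N4 an amide nitrogen. The bonds that change in this step: a carbon-carbon bond forms, a carbon-nitrogen bond forms, a carbon-nitrogen bond breaks and a carbon-carbon double bond becomes a single bond; the members of its class, steps that start from one molecule, drawn from two public data sets and recomputed here, share this pattern. For the class it counts which bonds change and which of them share an atom, nothing else in the molecule; no member has more than 10 non-hydrogen atoms.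

Which atoms exchange partners? C5 parts from N4 and binds C8: C8-C5 forms and N4-C5 breaks. In the same step N4 binds C3: N4-C3 forms, and C8-C3 drops to a single bond. At the saddle point the reacting atoms C3, N4, C5 and C8 form a ring of four atoms.

What is new in the product? It holds a four-membered ring made of C8, the methylene carbon, N4 and C3. C8 is now a quaternary carbon and bears the formyl group. C3 is a saturated carbon that bears the hydroxyl group and N4. N4 has become an amine nitrogen, bonded to two ring carbons and its hydrogen.

Electronic energies in the gas phase, barriers from the minimum at the reactant end of the path; both levels on geometries from B3LYP-D3(BJ)/def2-SVP. This step's barrier is 81.2 kcal/mol at M06-2X/def2-TZVP and 78.6 kcal/mol at ωB97M-V/def2-TZVP: it moves by -2.6 kcal/mol. The class's own record, 182 steps computed alike: a median move of -1.1 kcal/mol, eight of ten from -2.2 kcal/mol to -0.2 kcal/mol: this step lies under the lower end of that span. For a next step of this class computed alike, add the class's median to its barrier at M06-2X/def2-TZVP and allow 1.1 kcal/mol either way for the barrier at ωB97M-V/def2-TZVP: eight of ten or more of the counted steps lay inside. Left as it stands, this step's 81.2 kcal/mol at M06-2X/def2-TZVP lies 2.6 kcal/mol from its barrier at ωB97M-V/def2-TZVP; the sum with the median, 80.1 kcal/mol, is 1.5 kcal/mol off, outside the allowance. This step is itself among the 182 steps counted.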